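Problem. Take the ring rearrangement `O=[C:5]1C[CH:8]=[CH:4][CH2:3][NH:1]1>>O=[C:5]1C[CH:8]=[CH:4][CH-:3][NH2+:1]1`, treated at B3LYP-D3(BJ)/def2-SVP in the gas phase. How high is the barrier, given as electronic energy and counted from the minimum at the reactant end of the path? And how long are the forming and the breaking bond at the transition state?

Solution. Read the structures as drawn. H3 sits on C3, the ring carbon joined directly to N1. In the product the former H3 is on N1, which now carries a positive formal charge, and C3 carries a negative one. So C3-H3 breaks and N1-H3 forms, and the reacting atoms N1, H3 and C3 make a ring of three.

From the structures alone the forecaster reasoned as follows. The hydrogen would have to slide across one ring bond through a tight three-centre arrangement with poor overlap, which should already be costly. The nitrogen belongs to an amide, so it should accept a proton poorly, and the charge-separated product should lie very high. The neighbouring double bond might ease the charge on carbon somewhat. One would therefore expect a very large barrier, with the bond to carbon strongly stretched and the bond to nitrogen already rather short.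

At this level the saddle point shows N1-H3 at 1.13 Å and C3-H3 at 1.49 Å at the transition state. On the forming bond: the forecast of 1.28 Å for N1-H3 came out 0.15 Å too long, which counts as a hit. On the breaking bond: the forecast of 1.42 Å for C3-H3 came out 0.07 Å too short, which counts as a hit. The calculation then gives a barrier of 83.2 kcal/mol in electronic energy above the minimum at the reactant end of the path. On the height of the climb: the forecast of 68.0 kcal/mol for the barrier in electronic energy came out 15.2 kcal/mol too low.

To sum up, the barrier is 83.2 kcal/mol in electronic energy, counted from the reactant, at B3LYP-D3(BJ)/def2-SVP in the gas phase. At the saddle point N1-H3 is 1.13 Å and C3-H3 is 1.49 Å.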